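What happens between these two molecules in `C[C:8]#[N+:4][CH2-:7].CC(C)[C:5]#[C:3]C>>CC(C)[C:5]1=[C:3](C)[C:8](C)=[N:4][CH2:7]1`, and how high is the barrier?

Let us begin with the drawing and with what sits on each atom that has to react. Partner A is `[CH2-:7][N+:4]#[C:8]C`, which bears N4, C7 and C8, and partner B is `C[C:3]#[C:5]C(C)C`, which bears C3 and C5. In partner A, C8 carries a methyl group and is triply bonded to N4, which bears the positive charge. C7 is a methylene end on N4 and bears the negative charge. In partner B, C3 carries a methyl group and C5 carries an isopropyl group, and the two are joined by a triple bond.

The step drawn here, read from left to right, is a 1,3-dipolar cycloaddition of a nitrile ylide to an alkyne.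

Two bonds form, C8-C3 and C7-C5. C3-C5 and N4-C8 are drawn triple on the left and double on the right. The product as drawn holds a five-membered ring.

That leaves several open questions. How close are the new partners when the top of the pass is reached? Does one new bond run ahead of the other? Where between the two ends does that point lie?

The optimised saddle point has C8-C3 at 2.45 Å and C7-C5 at 2.50 Å at the transition state. In the product the same two bonds stand at C8-C3 at 1.49 Å at the product end of the path and C7-C5 at 1.51 Å.

How far has each bond come? For that we need bond orders, and the bond orders are of Wiberg's kind, in the IAO basis, at B3LYP-D3(BJ)/def2-SVP. At the saddle point we find C8-C3 with a bond order of 0.20 at the transition state and C7-C5 with a bond order of 0.20. Put as progress, C8-C3 stands at 18% of its change in bond order, and C7-C5 stands at 20% of its change in bond order. C7-C5 and C8-C3 are about equally far along at the transition state, with a synchronicity of 0.96 at the transition state. The bonds already present stand at C3-C5 with a bond order of 2.58 at the transition state and C7-N4 with a bond order of 1.45. This is an early transition state, and along the path the bonds change in one stage.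

Now your second question, the height of the pass. Here unless something else is named, barriers are counted from the separated molecules and given in free energy (harmonic, 1 atm), in the gas phase, at B3LYP-D3(BJ)/def2-TZVP//B3LYP-D3(BJ)/def2-SVP. The calculation gives a barrier of 24.3 kcal/mol at B3LYP-D3(BJ)/def2-TZVP//B3LYP-D3(BJ)/def2-SVP in the gas phase, in free energy (harmonic, 1 atm), above the separated molecules.

What does it cost to bend each partner into shape, and what comes back from their contact? The electronic distortion energy of partner B at B3LYP-D3(BJ)/def2-SVP in the gas phase, 9.0 kcal/mol, is smaller than that of partner A, 10.5 kcal/mol. The full balance reads like this: the 10.5 kcal/mol of electronic energy to distort partner A, the 9.0 kcal/mol of electronic energy to distort partner B and the electronic interaction energy of -10.5 kcal/mol between them add up to the barrier of 9.0 kcal/mol in electronic energy above the separated molecules at B3LYP-D3(BJ)/def2-SVP in the gas phase.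

Which pairing of frontier orbitals has the narrower gap? The gap from the HOMO of partner A to the LUMO of partner B at B3LYP-D3(BJ)/def2-SVP, 6.6 eV, and the gap from the HOMO of partner B to the LUMO of partner A at B3LYP-D3(BJ)/def2-SVP, 6.6 eV, are about the same.

Where does the step end? On the far side of the pass stands a -66.8 kcal/mol reaction energy at B3LYP-D3(BJ)/def2-TZVP//B3LYP-D3(BJ)/def2-SVP in the gas phase, in free energy (harmonic, 1 atm), between the separate, relaxed molecules of the two sides. This step's reaction energy is better taken from ωB97M-V/def2-TZVP, which on the same geometries gives -76.0 kcal/mol in free energy.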